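`O=[N+]([O-])c1ccc([C:1]([CH2:9][O:7][CH:8]=[CH2:5])=[CH2:4])cc1`

Read the reactant from the aryl end. C1 carries a benzene ring with a nitro group para to it, and C1 is double-bonded to C4, a bare methylene end. C1 also holds C9, a methylene group, and C9 is joined to the ether oxygen O7. On the other side of O7 sits a vinyl group, C8 double-bonded to C5, with C5 again a methylene end. Walk along the chain and you meet C4, C1, C9, O7, C8 and C5, so C4 and C5 stand at the two ends of a chain of six atoms.

The reaction as drawn is `O=[N+]([O-])c1ccc([C:1]([CH2:9][O:7][CH:8]=[CH2:5])=[CH2:4])cc1>>O=[N+]([O-])c1ccc([C:1](=[CH2:9])[CH2:4][CH2:5][CH:8]=[O:7])cc1`.

Comparing the two sides, C5-C4 forms and O7-C9 breaks. C8-O7 rises to a double bond, and C9-C1 rises to a double bond. C5-C8 drops to a single bond, and C1-C4 drops to a single bond. The product carries an aldehyde at C8, and the nitro-bearing ring stays on C1, which now holds the methylene end C9. The nitro group itself changes no bond in the drawing.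

The step drawn here, read from left to right, is a Claisen-type [3,3]-sigmatropic rearrangement of an allyl vinyl or allyl aryl ether, sulfide or amine.

From here on, the setting, unless another is named: electronic energy, B3LYP-D3(BJ)/def2-SVP, the gas phase, with a barrier measured from the minimum at the reactant end of the path. Also, charges are IAO charges and bond orders are Wiberg bond orders in the IAO basis.

Start the walk along the path at C5 and C4, and at O7 and C9. 24% into the stretch of the path in which the bonds change, the electronic energy at B3LYP-D3(BJ)/def2-SVP in the gas phase stands at 23.9 kcal/mol above the minimum at the reactant end of the path; C5-C4 is 2.52 Å long (bond order 0.13), O7-C9 is 1.69 Å long (0.71).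

Where does the transition state lie? The transition state lies at 43% of the stretch of the path in which the bonds change.

How high is it? The calculation puts the step at a 29.3 kcal/mol barrier in electronic energy above the minimum at the reactant end of the path at B3LYP-D3(BJ)/def2-SVP in the gas phase. Beside it stands a 34.7 kcal/mol barrier in electronic energy above the minimum at the reactant end of the path at ωB97M-V/def2-TZVP//B3LYP-D3(BJ)/def2-SVP in the gas phase.

The optimised saddle point is a boat: the six atoms C4, C1, C9, O7, C8 and C5 lie roughly as in the boat form of cyclohexane, not as in its chair form.

How far have the forming and breaking bonds changed at the transition state? At the transition state the two forming and breaking bonds stand, on average, at 44% of their change in bond order; under 40% counts as early and over 60% as late, so it is central; the per cent of the stretch measures something else, the place on the way. The path has a single stage.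

Now take the same atoms on the product side of the transition state: C5 and C4, O7 and C9. 95% into the stretch of the path in which the bonds change, the electronic energy at B3LYP-D3(BJ)/def2-SVP in the gas phase stands at 2.2 kcal/mol above the minimum at the reactant end of the path; C5-C4 is 1.70 Å long (bond order 0.90), O7-C9 is 2.37 Å long (0.04).

The point at 95% of that stretch is not the path's end: its energy stands 17.8 kcal/mol above the minimum at the product end of the path. The calculation gives the step a reaction energy that comes to -15.6 kcal/mol in electronic energy between the minima at the two ends of the path at B3LYP-D3(BJ)/def2-SVP in the gas phase.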